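At the reactant end of the path no bond has started to change, and the two molecules stand as on the left of this scheme: `C1CC([C:1]#[N+:7][S-:3])C1.CC(C)(C)[C:9]#[CH:2]>>CC(C)(C)[c:9]1[c:1](C2CCC2)[n:7][s:3][cH:2]1`. As drawn, from left to right, this step is a 1,3-dipolar cycloaddition of a nitrile sulfide to an alkyne.

The nitrile sulfide, `C1CC([C:1]#[N+:7][S-:3])C1`, ends in a chain of three atoms: C1, N7 and S3. C1 is joined to N7 by a triple bond, and N7 is joined to S3 by a single bond. As drawn, N7 carries the formal positive charge and S3 the formal negative charge. C1 bears a cyclobutyl group, attached through one of its ring carbons. That group is a ring of four carbon atoms, and it stays intact across the step as drawn. The sulfur end of the chain carries no substituent.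

The alkyne, `CC(C)(C)[C:9]#[CH:2]`, has its triple bond between C9 and C2. C9 bears a tert-butyl group, whose central carbon holds three methyl groups and no hydrogen. C2 is the terminal carbon and bears a hydrogen atom. The two ends of the alkyne differ, and so do the two ends of the nitrile sulfide, so two ways of joining them can be drawn. This step is the one that joins C1 to C9 and S3 to C2.

Two new bonds are drawn. C1-C9 forms, a carbon-carbon bond between the carbon bearing the cyclobutyl group and the carbon bearing the tert-butyl group. S3-C2 forms, a bond from sulfur to the terminal carbon of the alkyne. No bond is drawn as breaking, and nothing leaves. C1-N7 and C9-C2, each drawn triple on the left, stand as bonds of a ring on the right.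

The product, `CC(C)(C)[c:9]1[c:1](C2CCC2)[n:7][s:3][cH:2]1`, is an isothiazole, with a ring of five atoms: three carbons, one nitrogen and one sulfur. Around that ring the atoms run C9, C1, N7, S3, C2, and on to C9 again. The tert-butyl group on C9 and the cyclobutyl group on C1 now stand on neighbouring ring atoms, and C2, still bearing its hydrogen, is bonded to S3.

Counted from the complex of the two partners, the energies are electronic, at B3LYP-D3(BJ)/def2-SVP in the gas phase; how far a bond has come is measured by the share made of its change in Wiberg bond order from end to end of the path. The barrier comes to 17.8 kcal/mol, the reaction energy to -70.3 kcal/mol. The saddle point has C1-C9 at 2.44 Å (bond order 0.23) and S3-C2 at 2.63 Å (bond order 0.26). On the mean the two forming bonds have come 20% of their way at the saddle point; the 205 steps of its class computed alike show a median of 18%, eight of ten between 16% and 20%: this step lies at the upper edge of that span, within a point of its end. Halved at the median of their reaction energies, -75.4 kcal/mol, these steps show a median of 17% at the saddle points of the more downhill half and of 19% in the other half: in this class the bonds have come less far at the saddle points of the more downhill steps; this step is of the less downhill half. Three classes, computed alike and ordered by their median reaction energies, each with that median and, behind it, the median of how far the bonds have come at its saddle points: this step's own class, 205 steps: -75.4 kcal/mol, 18%; 142 steps of the kind a loss of carbon dioxide from a beta-lactone ([2+2] cycloreversion to an alkene): -14.7 kcal/mol, 59%; 210 steps of the kind a Diels-Alder reaction of an azine with an alkene: -7.0 kcal/mol, 42%. A next step of this step's class has 2 points to allow for around the class's median: eight of ten or more of its steps keep within that; less far the more downhill that next step is. At the more reliable ωB97M-V/def2-TZVP the median reaction energy for this step's class would be about -83 kcal/mol in place of -75.4 kcal/mol. At ωB97M-V/def2-TZVP the median reaction energy for the Diels-Alder reaction of an azine with an alkene would be about -13 kcal/mol in place of -7.0 kcal/mol.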